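In `C1CC1[N+:6](=[CH2:7])[O-:2].NC(=O)[CH:3]=[CH2:5]>>NC(=O)[C@H:3]1[O:2][N:6](C2CC2)[CH2:7][CH2:5]1`, the two starting molecules are a nitrone and an acrylamide, and the groups around the reacting atoms can be read directly from the drawing. The nitrone offers three reacting atoms in a row: the methylene carbon C7, the nitrogen N6 and the oxygen O2. N6 carries the formal positive charge and O2 the formal negative charge. A cyclopropyl group sits on N6, attached through one of its ring carbons, and its three-membered ring stands intact in the product. C7 bears two hydrogens and nothing else. The acrylamide offers two reacting atoms, C3 and C5, joined by a double bond. C3 carries one hydrogen and the primary amide group, attached through its carbonyl carbon, and C5 is a bare methylene end.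

Which ends meet? The product as drawn answers that: C7 is joined to C5, and O2 is joined to C3. So the methylene end of the nitrone meets the methylene end of the acrylamide, and the nitrone oxygen meets the carbon that bears the amide group. The new connections close an isoxazolidine, a ring of five atoms that runs O2, N6, C7, C5, C3 and back to O2. In this ring N6 is neutral as drawn and still bears the cyclopropyl group, while the amide group stands on C3, directly next to O2. C7 and C5 are neighbouring methylene carbons of the ring, and C3 is the stereocentre drawn in the product. N6-O2 is drawn as a single bond on both sides of the reaction. At the saddle point the reacting atoms form a ring of five atoms, and the transition state is endo, with the amide carbonyl group s-cis to the reacting C3-C5 double bond.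

Each number in a solvent rests on single points at the gas-phase geometries, in electronic energy at B3LYP-D3(BJ)/def2-SVP, and is set against the gas phase; the barrier is counted from the complex of the two partners; up to 0.5 kcal/mol counts as about the same. The calculation finds a barrier of 14.2 kcal/mol in the gas phase. For acetonitrile, the conductor-like model raises the barrier by 1.2 kcal/mol; SMD raises it by 0.7 kcal/mol. For toluene, the conductor-like model raises the barrier by 0.6 kcal/mol; SMD raises it by 0.7 kcal/mol. Of the two solvents in the conductor-like model, acetonitrile gives the higher barrier, by 0.6 kcal/mol. The charges are IAO charges. The labelled atoms are O2, N6 and C7 of the nitrone and C3 and C5 of the acrylamide; at them C7-C5 and O2-C3 form, while C7-N6 and C5-C3 each drop to a single bond. Signs aside, the labelled atoms bear 0.23 e less charge at the transition state than at the reactant end of the path. Of every 100 steps computed alike whose labelled atoms bear over 0.10 e less charge, signs aside, at the transition state, acetonitrile in the conductor-like model lowers the barrier in 31, leaves it about the same in 35 and raises it in 34: this step is one of the 34 with the higher barrier; in SMD acetonitrile raises this step's barrier.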